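The ring of atoms in which the bonds change is to be read from the reaction itself: `COC(=O)[C:1](C#N)=[N+:2]=[N-:6].COC(=O)O[CH:8]=[CH2:4]>>COC(=O)O[C@H:8]1[C@@:1](C#N)(C(=O)OC)[N:2]=[N:6][CH2:4]1`. The step drawn here, read from left to right, is a 1,3-dipolar cycloaddition of a diazo compound to an alkene.

C1 carries the cyano group and an ester group, C8 carries the oxygen of the carbonate group, and C4 is the methylene end of the alkene. Two bonds form, C1-C8 and N6-C4. C1-N2 drops to a single bond, and C8-C4 drops to a single bond. At the saddle point the reacting atoms C1, N2, N6, C4 and C8 form a ring of five atoms.

Before a barrier for this ring can be trusted, what has to be known? First, where the structures come from. The saddle point and the minima on both sides were optimised at B3LYP-D3(BJ)/def2-SVP, and every other level named here is a single point on those geometries. That leaves three questions. How high is the barrier at the geometry's own level? What do the other levels give for the same structures? And how far does each of them stand from the geometry's own level?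

The level is B3LYP-D3(BJ)/def2-SVP in the gas phase and the energies are given in electronic energy, unless something else is named; a barrier is counted from the separated molecules. For the saddle point the calculation gives a barrier of 13.9 kcal/mol at B3LYP-D3(BJ)/def2-SVP in the gas phase, in electronic energy, above the separated molecules. What remains once the dispersion term is taken away? Here the saddle point carries a barrier of 24.4 kcal/mol at B3LYP/def2-SVP//B3LYP-D3(BJ)/def2-SVP in the gas phase, in electronic energy, above the separated molecules. Two further levels share a functional and differ in basis set, and a sceptic asks for each in turn. The first of them yields a barrier of 16.7 kcal/mol at M06-2X/6-31G(d)//B3LYP-D3(BJ)/def2-SVP in the gas phase, in electronic energy, above the separated molecules. Its partner yields a barrier of 19.3 kcal/mol at M06-2X/6-311+G(d,p)//B3LYP-D3(BJ)/def2-SVP in the gas phase, in electronic energy, above the separated molecules. Two other functionals remain to be heard. One brings a barrier of 18.9 kcal/mol at ωB97X-D/def2-SVP//B3LYP-D3(BJ)/def2-SVP in the gas phase, in electronic energy, above the separated molecules. The other brings a barrier of 20.9 kcal/mol at ωB97M-V/def2-TZVP//B3LYP-D3(BJ)/def2-SVP in the gas phase, in electronic energy, above the separated molecules.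

And the far end of the path, the ring product against the two starting molecules? The geometry's own level assigns a reaction energy of -20.3 kcal/mol at B3LYP-D3(BJ)/def2-SVP in the gas phase, in electronic energy, between the separate, relaxed molecules of the two sides. Taking the dispersion term away leaves a reaction energy of -10.6 kcal/mol at B3LYP/def2-SVP//B3LYP-D3(BJ)/def2-SVP in the gas phase, in electronic energy, between the separate, relaxed molecules of the two sides. The next pair assigns a reaction energy of -28.5 kcal/mol at M06-2X/6-31G(d)//B3LYP-D3(BJ)/def2-SVP in the gas phase, in electronic energy, between the separate, relaxed molecules of the two sides. Its partner assigns a reaction energy of -24.3 kcal/mol at M06-2X/6-311+G(d,p)//B3LYP-D3(BJ)/def2-SVP in the gas phase, in electronic energy, between the separate, relaxed molecules of the two sides. Then comes a reaction energy of -26.5 kcal/mol at ωB97X-D/def2-SVP//B3LYP-D3(BJ)/def2-SVP in the gas phase, in electronic energy, between the separate, relaxed molecules of the two sides. The list closes with a reaction energy of -25.3 kcal/mol at ωB97M-V/def2-TZVP//B3LYP-D3(BJ)/def2-SVP in the gas phase, in electronic energy, between the separate, relaxed molecules of the two sides.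

Now the distances between the barriers, since a sceptic wants each gap stated on its own. What does the dispersion term do to the barrier? At B3LYP-D3(BJ)/def2-SVP, in electronic energy, the D3(BJ) dispersion term lowers the barrier, counted from the separated molecules, by 10.5 kcal/mol. And each of the other levels, in the same order? With B3LYP-D3(BJ)/def2-SVP as the reference, M06-2X/6-31G(d)//B3LYP-D3(BJ)/def2-SVP gives a barrier, counted from the separated molecules, that is 2.8 kcal/mol higher, in electronic energy in the gas phase. Next in line, with B3LYP-D3(BJ)/def2-SVP as the reference, M06-2X/6-311+G(d,p)//B3LYP-D3(BJ)/def2-SVP gives a barrier, counted from the separated molecules, that is 5.4 kcal/mol higher, in electronic energy in the gas phase. For the third, with B3LYP-D3(BJ)/def2-SVP as the reference, ωB97X-D/def2-SVP//B3LYP-D3(BJ)/def2-SVP gives a barrier, counted from the separated molecules, that is 5.0 kcal/mol higher, in electronic energy in the gas phase. For the fourth, with B3LYP-D3(BJ)/def2-SVP as the reference, ωB97M-V/def2-TZVP//B3LYP-D3(BJ)/def2-SVP gives a barrier, counted from the separated molecules, that is 7.0 kcal/mol higher, in electronic energy in the gas phase.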